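`C=[C:4](C)/[CH:1]=[C:9](/N)[N:3](C)N`

Two nitrogens sit on C9 in the reactant: a plain amino group and N3, which itself carries a methyl group and a second amino group. Next door, C1 carries one hydrogen, is double-bonded to C9 and is joined by a single bond to C4, the inner carbon of an isopropenyl group, which bears a methyl group and a methylene end: `C=[C:4](C)/[CH:1]=[C:9](/N)[N:3](C)N>>C=[C:4](C)[N:3](C)N.N[C:9]#[CH:1]`. Sorted by what happens to the bonds, this step stands with steps that start from one molecule, from a public data set, recomputed at one level, in which likewise a carbon-nitrogen bond forms, a carbon-carbon bond breaks, a carbon-nitrogen bond breaks and a carbon-carbon double bond becomes a triple bond. For the class it counts which bonds change and which of them share an atom, nothing else in the molecule; no member has more than 10 non-hydrogen atoms.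

The reactant is one open chain, a diene whose C9 end carries a hydrazine unit through N3. No atom carries a formal charge on either side of the arrow. As drawn, N3 and C4 share no bond, and C9 and C1 lie between them along the chain. Two bonds break, C4-C1 and N3-C9, and the chain comes apart into two molecules. At the saddle point N3, C4, C1 and C9 form a ring of four atoms. The new N3-C4 bond gives `C=[C:4](C)[N:3](C)N`, where N3 bears the isopropenyl group, a methyl group and an amino group. C9-C1 rises to a triple bond in `[CH:1]#[C:9]N`, where C9 bears the amino group and C1 its hydrogen.

The two barriers told here count from the minimum at the reactant end of the path; in this class one molecule passes through the saddle point; all at B3LYP-D3(BJ)/def2-SVP, geometries and harmonic frequencies too, as an ideal gas at 298.15 K and 1 atm. To reach a free energy of activation the electronic barrier is corrected for zero-point energy, for thermal enthalpy and, through minus the temperature times its change, for entropy. In electronic energy the barrier is 89.4 kcal/mol, in free energy 88.8 kcal/mol: this step's correction comes to -0.6 kcal/mol. 50 of this class's steps give a median correction of -2.6 kcal/mol; their middle four fifths span -4.0 kcal/mol to -1.3 kcal/mol; the step told here lies over that range. Taking 2.6 kcal/mol off the electronic barrier of each of these steps gave the one in free energy to within 1.4 kcal/mol in at least four cases in five: the margin to keep. On this step the rule predicts 86.8 kcal/mol, the calculation finds 88.8 kcal/mol, 2.0 kcal/mol away, outside the margin.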